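`[H]/N=[C:1](/C[O-:7])[N+:8](C)(C)[CH3:2]`

A: Start with the bonds. C2-O7 forms and C2-N8 breaks: one methyl carbon, C2, passes from the ammonium nitrogen N8 to the alkoxide oxygen O7, all within one molecule, `[H]/N=[C:1](/C[O-:7])[N+:8](C)(C)[CH3:2]`.

B: Show me how O7 gets there. What lies between O7 and N8?

A: O7 sits on a methylene carbon, that carbon is bonded to the imine carbon C1, and C1 carries N8. With C2 on N8, the reacting atoms form a ring of five atoms at the saddle point.

B: And the formal charges?

A: The reactant carries a negative charge on O7 and a positive one on N8. The product, `[H]/N=[C:1](/C[O:7][CH3:2])[N:8](C)C`, is drawn with neither: a methyl ether at O7 and a dimethylamino group at N8.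

B: Then two things are open. How high is the barrier for this methyl transfer, and how does the number move when the level changes while the structures are kept?

A: A convention before any number: energies are given in electronic energy at B3LYP-D3(BJ)/def2-SVP in the gas phase, unless something else is named, and a barrier is counted from the minimum at the reactant end of the path. The saddle point and the minima on both sides were optimised there, and every other level is a single point on those structures.

B: Begin with the geometry's own level.

A: Here the methyl transfer has a barrier in electronic energy above the minimum at the reactant end of the path at B3LYP-D3(BJ)/def2-SVP in the gas phase that comes to 28.5 kcal/mol. The two end minima are separated by a -53.5 kcal/mol reaction energy in electronic energy between the minima at the two ends of the path at B3LYP-D3(BJ)/def2-SVP in the gas phase.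

B: Now leave out the dispersion correction and keep the basis set.

A: That single point yields a barrier in electronic energy above the minimum at the reactant end of the path at B3LYP/def2-SVP//B3LYP-D3(BJ)/def2-SVP in the gas phase that comes to 28.2 kcal/mol. Set against the geometry's own level, in electronic energy in the gas phase, the change from B3LYP-D3(BJ)/def2-SVP to B3LYP/def2-SVP//B3LYP-D3(BJ)/def2-SVP moves the barrier, counted from the minimum at the reactant end of the path, by 0.2 kcal/mol, which counts as about the same. For the two ends the calculation finds a -56.2 kcal/mol reaction energy in electronic energy between the minima at the two ends of the path at B3LYP/def2-SVP//B3LYP-D3(BJ)/def2-SVP in the gas phase.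

B: Next in line by name?

A: For the same methyl transfer we get a barrier in electronic energy above the minimum at the reactant end of the path at M06-2X/def2-TZVP//B3LYP-D3(BJ)/def2-SVP in the gas phase that comes to 33.6 kcal/mol. As for the shift, in electronic energy in the gas phase, the change from B3LYP-D3(BJ)/def2-SVP to M06-2X/def2-TZVP//B3LYP-D3(BJ)/def2-SVP raises the barrier, counted from the minimum at the reactant end of the path, by 5.1 kcal/mol. Alongside it stands a -52.4 kcal/mol reaction energy in electronic energy between the minima at the two ends of the path at M06-2X/def2-TZVP//B3LYP-D3(BJ)/def2-SVP in the gas phase.

B: One level remains. What does it give for the same saddle point?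

A: The computed value is a barrier in electronic energy above the minimum at the reactant end of the path at ωB97M-V/def2-TZVP//B3LYP-D3(BJ)/def2-SVP in the gas phase that comes to 31.8 kcal/mol. The ends of the path are linked by a -51.3 kcal/mol reaction energy in electronic energy between the minima at the two ends of the path at ωB97M-V/def2-TZVP//B3LYP-D3(BJ)/def2-SVP in the gas phase.

B: And its shift?

A: Against the geometry's own level, in electronic energy in the gas phase, the change from B3LYP-D3(BJ)/def2-SVP to ωB97M-V/def2-TZVP//B3LYP-D3(BJ)/def2-SVP raises the barrier, counted from the minimum at the reactant end of the path, by 3.3 kcal/mol.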